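A: Start with the reacting atoms in `N#CC/[CH:3]=[CH:6]/[CH:8]=[CH:5]/COC[CH:9]=[CH2:4]>>N#CC[C@@H:3]1[CH2:4][C@H:9]2COC[C@@H:5]2[CH:8]=[CH:6]1`. C3 carries a methylene with the cyano group on it, C5 carries the chain that runs through the ether oxygen to C9, and C4 is a bare methylene end.

B: And the bonds?

A: C5-C9 forms and C3-C4 forms. C8-C6 rises to a double bond, while C5-C8, C6-C3 and C9-C4 each drop to a single bond. The product has a six-membered carbon ring fused to a five-membered ring that holds the oxygen.

B: The step drawn here, read from left to right, is an intramolecular Diels-Alder reaction.

A: So what is open? How high is the saddle point, and does its height stay put from one kind of energy to the next?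

B: Take the height as one number for now. Which number?

A: Here the level is ωB97M-V/def2-TZVP//B3LYP-D3(BJ)/def2-SVP in the gas phase, energies are told in electronic energy and a barrier is measured from the reactant at its lowest located minimum, save where something else is named. That convention leads to a barrier of 27.0 kcal/mol in electronic energy above the reactant at its lowest located minimum at ωB97M-V/def2-TZVP//B3LYP-D3(BJ)/def2-SVP in the gas phase.

B: Now the vibrations.

A: Zero-point energy is the vibrational energy that a molecule keeps even in its lowest vibrational state. With that term included, the step has a barrier of 27.7 kcal/mol in electronic energy with zero-point energy above the reactant at its lowest located minimum at ωB97M-V/def2-TZVP//B3LYP-D3(BJ)/def2-SVP in the gas phase.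

B: Enthalpy?

A: The step shows a barrier of 26.5 kcal/mol in enthalpy above the reactant at its lowest located minimum at ωB97M-V/def2-TZVP//B3LYP-D3(BJ)/def2-SVP in the gas phase.

B: And free energy?

A: The calculation arrives at a barrier of 30.5 kcal/mol in free energy (harmonic, 1 atm) above the reactant at its lowest located minimum at ωB97M-V/def2-TZVP//B3LYP-D3(BJ)/def2-SVP in the gas phase.

B: What happens when the low modes are handled differently?

A: Then the step carries a barrier of 29.7 kcal/mol in free energy (low modes after Grimme, 1 atm) above the reactant at its lowest located minimum at ωB97M-V/def2-TZVP//B3LYP-D3(BJ)/def2-SVP in the gas phase.

B: And the standard state?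

A: Changing it leaves us with a barrier of 29.7 kcal/mol in free energy (low modes after Grimme, 1 M) above the reactant at its lowest located minimum at ωB97M-V/def2-TZVP//B3LYP-D3(BJ)/def2-SVP in the gas phase.

B: All of these start the count from one place. Is there another starting point?

A: There is: the path itself has a reactant end, and the energy minimum reached there is a zero of its own. Counted from it, the step has a barrier of 22.5 kcal/mol in electronic energy above the minimum at the reactant end of the path at ωB97M-V/def2-TZVP//B3LYP-D3(BJ)/def2-SVP in the gas phase.

B: Where does the step lead?

A: The step ends with a -37.3 kcal/mol reaction energy in electronic energy between the minima at the two ends of the path at B3LYP-D3(BJ)/def2-SVP in the gas phase.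

B: And on the other level?

A: The calculation reports a -40.6 kcal/mol reaction energy in electronic energy between the minima at the two ends of the path at ωB97M-V/def2-TZVP//B3LYP-D3(BJ)/def2-SVP in the gas phase.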